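`CC(C)(C(F)(F)F)[C:5]#[CH:6].Cl[B:2](Cl)[Cl:4]`

C5-B2 forms, C6-Cl4 forms and B2-Cl4 breaks in `CC(C)(C(F)(F)F)[C:5]#[CH:6].Cl[B:2](Cl)[Cl:4]>>CC(C)(C(F)(F)F)/[C:5](=[CH:6]/[Cl:4])[B:2](Cl)Cl`.

As drawn, from left to right, this step is a haloboration of an alkyne, boron and the halogen adding to one side over four centres.

What stands on the left? Two separate molecules. One is a terminal alkyne, with C5 and C6 joined by the triple bond. C6 carries the terminal hydrogen, and the carbon attached to C5 is quaternary, bearing two methyl groups and a trifluoromethyl group. The other molecule is boron trichloride, in which B2 carries three chlorines, Cl4 among them.

What stands on the right? One molecule, an alkene that bears a dichloroboryl group and a chlorine on its two alkene carbons.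

What becomes of the triple bond? C5-C6 drops to a double bond.

Which alkyne carbon takes which atom? Boron goes to C5, the internal carbon beside the quaternary centre, and the chlorine goes to C6, the terminal carbon. Cl4 is bonded to B2 on the left and to C6 on the right.

How does the product's double bond stand as drawn? Cl4 is cis to B2 and trans to the quaternary carbon.

Each reaction energy is the difference between the separate, relaxed molecules of the two sides: what the product side has, less what the reactant side has; the class is one in which two molecules become one; geometries, harmonic frequencies and energies are all computed at B3LYP-D3(BJ)/def2-SVP in the gas phase.

This step has an electronic reaction energy of -19.5 kcal/mol; with zero-point energy it stands at -16.9 kcal/mol: a correction of +2.6 kcal/mol.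

Every vibration keeps some energy even at absolute zero, its zero-point energy; two molecules end as one, so free motion has turned into further vibrations, and the product side holds more zero-point energy.

Over all 22,029 computed steps in which two molecules become one, whatever their class, none larger than 28 non-hydrogen atoms, the corrections centre on a median of +4.5 kcal/mol, with four in five between +3.4 kcal/mol and +5.6 kcal/mol; where no class is known, add 4.5 kcal/mol to the electronic reaction energy and keep a margin of 1.1 kcal/mol. That margin comes from the classes counted, most of them cycloadditions, and holds less often outside them.

Among 62 counted steps of this class the median correction is +2.7 kcal/mol; +2.4 kcal/mol to +3.1 kcal/mol holds four in five; this step's own correction lies inside that range.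

Knowing the class sharpens the estimate: add 2.7 kcal/mol to the electronic reaction energy of a further step to reach the one with zero-point energy, margin 0.4 kcal/mol (how far that range reaches from its median); both margins are on the correction between the two kinds of energy, neither on the level's own error.

Worked on this step, the rule by the count of molecules gives -15.0 kcal/mol; computed: -16.9 kcal/mol; 1.9 kcal/mol apart, outside the count's margin of 1.1 kcal/mol.

By the class's rule the estimate is -19.5 kcal/mol plus 2.7 kcal/mol, or -16.8 kcal/mol: a gap of 0.1 kcal/mol to the computed -16.9 kcal/mol, inside that rule's margin of 0.4 kcal/mol; the nearer estimate is the class's.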